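`C[CH:7]([C:3](N)=[O:8])[C:9](N)=O`

Which bonds among C3, C7, O8 and C9 have to be made and broken in `C[CH:7]([C:3](N)=[O:8])[C:9](N)=O>>C/[CH:7]=[C:3](/N)[O:8][C:9](N)=O`? This step is classed by the bonds that change in it: a carbon-oxygen bond forms, a carbon-carbon bond breaks, a carbon-carbon single bond becomes a double bond and a carbon-oxygen double bond becomes a single bond; the other members are steps that start from one molecule, taken from two public data sets and computed anew, that share this pattern. Of a structure only the changing bonds, and which of them have an atom in common, decide on membership; 10 non-hydrogen atoms is the largest member's size.

What is the starting molecule? It is a single open-chain diamide. Its central carbon, C7, carries a methyl group, one hydrogen and two amide carbons, C3 and C9. C3 bears an amino group and the double-bonded O8. C9 bears an amino group and a double-bonded oxygen of its own.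

How do the four reacting atoms connect? C7-C9 breaks, which takes the amide carbon C9 off the central carbon. C9-O8 forms, which joins that carbon to the oxygen of the other amide. Between the two remaining atoms, C7-C3 rises to a double bond and C3-O8 drops to a single bond. At the saddle point, C3, C7, C9 and O8 form a ring of four atoms.

What is new in the product? It is again open-chain, now with a carbon-carbon double bond and an oxygen bridge. C7 bears the methyl group and one hydrogen at one end of that double bond, and C3 bears the amino group and O8 at the other. O8 links C3 to C9, which bears an amino group and its double-bonded oxygen.

The two barriers are taken from the minimum at the reactant end of the path; one level serves throughout, B3LYP-D3(BJ)/def2-SVP in the gas phase, for geometries and harmonic frequencies too; in this class one molecule passes through the saddle point. Vibrations keep half a quantum each even at absolute zero: the zero-point energy; its change on the way to the saddle point goes into the barrier. In electronic energy the barrier is 69.6 kcal/mol, with zero-point energy 67.3 kcal/mol: this step's correction comes to -2.3 kcal/mol. The class is counted over 244 steps: their median correction is -2.4 kcal/mol, and four in five of them fall between -3.3 kcal/mol and -1.3 kcal/mol; the step told here lies inside that range. For a further step of the class: its electronic barrier less 2.4 kcal/mol, margin 1.1 kcal/mol: enough in at least four of five counted steps. Checked on this step itself: 67.2 kcal/mol from the rule, 67.3 kcal/mol from the calculation, a distance of 0.1 kcal/mol, inside the margin.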